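In `CC[C:6]#[N+:7][N-:5]/[C:9](OC)=[N:8]/C>>CC[c:6]1[n:7][n:5][c:9](OC)[n:8]1C`, the reacting atoms carry three groups: an ethyl group on C6, a methoxy group on C9 and a methyl group on N8. As drawn, from left to right, this step is a ring closure of an N-imidoyl nitrile imine to a 4H-1,2,4-triazole. The reactant `CC[C:6]#[N+:7][N-:5]/[C:9](=[N:8]/C)OC` is an open chain in which C6 is triply bonded to N7, which bears the formal positive charge; N7 is joined to N5, which bears the formal negative charge; N5 is singly bonded to C9, and C9 is doubly bonded to N8. C6 and N8 share no bond in this chain. The one bond drawn as new is C6-N8, and it closes the ring. C9-N8 drops to a single bond, and N5-C9 rises to a double bond. C6-N7, triple in the reactant, is a double bond in the Kekulé drawing of the ring. The product `CC[c:6]1[n:7][n:5][c:9](OC)[n:8]1C` is a five-membered ring of C6, N7, N5, C9 and N8 with no formal charges, and N8 now bears C6, C9 and its methyl group. Both barriers are electronic energies in the gas phase, counted from the reactant at its lowest located minimum, on geometries from B3LYP-D3(BJ)/def2-SVP. 5.3 kcal/mol at B3LYP-D3(BJ)/def2-SVP, 4.0 kcal/mol at ωB97M-V/def2-TZVP: this step's barrier moves by -1.3 kcal/mol between the two. Computed alike, 65 steps of its class show a median move of -1.1 kcal/mol; eight of ten of those steps lie between -1.8 kcal/mol and -0.8 kcal/mol: this step lies inside that span. Add the class's median to a barrier at B3LYP-D3(BJ)/def2-SVP: in eight of ten or more of these steps the sum lay within 0.7 kcal/mol of the barrier at ωB97M-V/def2-TZVP; on a next step of the class allow for as much. If nothing is added, this step's barrier at B3LYP-D3(BJ)/def2-SVP is 1.3 kcal/mol off the one at ωB97M-V/def2-TZVP; the sum comes to 4.2 kcal/mol with the median, 0.2 kcal/mol away: within the allowance. This step is one of the 65 steps counted.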